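`c1ccc(Cc2cccc[n:2]2)cc1.[CH2:1]1[O:7][O:6]1`

Next to the reacting ring nitrogen, N2, stands a ring carbon that carries a benzyl group, a methylene bridge out to a phenyl ring; on the other side of N2 stands a ring carbon with a plain hydrogen. The whole change is drawn as `c1ccc(Cc2cccc[n:2]2)cc1.[CH2:1]1[O:7][O:6]1>>c1ccc(Cc2cccc[n+:2]2[O-:7])cc1.[CH2:1]=[O:6]`. The step drawn here, read from left to right, is an oxidation of a pyridine at nitrogen to its N-oxide by a dioxirane.

The left side holds two molecules. One is the benzylpyridine `c1ccc(Cc2ccccn2)cc1`, whose nitrogen has two ring carbons as its neighbours and carries no formal charge. The other is the dioxirane `[CH2:1]1[O:7][O:6]1`, a three-membered ring of one carbon and two oxygens. Its carbon, C1, carries two hydrogens and is bonded to both O7 and O6, and those two oxygens are bonded to each other.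

The right side also holds two molecules. One is the oxide of the starting pyridine, `[O-:7][n+:2]1ccccc1Cc1ccccc1`, and the other is formaldehyde, `[CH2:1]=[O:6]`. The new bond is N2-O7. O7 passes from the dioxirane to N2, and both of its old bonds are gone: O7-O6 breaks and O7-C1 breaks. In the product N2 has three ring-and-oxygen contacts to its name, the two ring carbons and O7, and is drawn with a formal plus charge. O7 has N2 as its single neighbour and is drawn with a formal minus charge. The three-membered ring is lost, and C1 and O6 leave as formaldehyde, an uncharged molecule in which O6-C1 rises to a double bond.

The comparison is of electronic energies in the gas phase; the geometries come from B3LYP-D3(BJ)/def2-SVP and stay the same at both levels; by reaction energy is meant the difference between the separate, relaxed molecules of the two sides. This step's reaction energy reads -35.3 kcal/mol at B3LYP/def2-SVP and -36.7 kcal/mol at B3LYP-D3(BJ)/def2-SVP: the reaction energy shifts by -1.4 kcal/mol. Over 36 counted steps of this class, the same change of level shifts the reaction energy by -0.7 kcal/mol in the median, by -1.3 kcal/mol to -0.3 kcal/mol in eight of ten; not among those counted, this step lies under that span. As to a further step of the class, take 0.7 kcal/mol off the value at B3LYP/def2-SVP, and the result estimates that step's reaction energy at B3LYP-D3(BJ)/def2-SVP, allowing 0.6 kcal/mol, as far as that span reaches from the median; the margin tells how well the one level can stand in for the other in this class, not how accurate either is; in this class the margin exceeds half of the median shift (0.6 kcal/mol against 0.7 kcal/mol): eight of ten counted steps shift the same way, by anything from -1.3 kcal/mol to -0.3 kcal/mol, so the rule gives the direction rather than the size. Applied to this step, the rule turns -35.3 kcal/mol into -36.0 kcal/mol (less 0.7 kcal/mol); the calculation at B3LYP-D3(BJ)/def2-SVP has -36.7 kcal/mol; the difference, 0.7 kcal/mol, is outside the margin; taken over unchanged, the value at B3LYP/def2-SVP would lie 1.4 kcal/mol from the one at B3LYP-D3(BJ)/def2-SVP. On the same geometries the more reliable ωB97M-V/def2-TZVP gives this step a reaction energy of -28.9 kcal/mol.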